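Let us start with what the drawing of `C=[C:2]([C:9](C)=O)/[C:7](N)=[CH:6]\C` tells us. C2 carries a terminal methylene group through a double bond, the acetyl carbon C9, and C7. C7 bears the amino group and is doubly bonded to C6, which holds a methyl group and one hydrogen. C9 itself is a carbonyl carbon with its own methyl group.

Now we put the product `C=[C:2]=[C:7](N)[CH:6](C)[C:9](C)=O` beside it. The acetyl group has left C2 and sits on C6. So C9-C6 forms and C9-C2 breaks. C7-C2 rises to a double bond, and with the methylene double bond still in place on C2 we have two cumulated double bonds there. C7-C6 drops to a single bond, and C6 ends up with four single bonds. The amino group stays on C7 throughout.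

We count the reacting atoms: C9, C2, C7, C6. At the saddle point they form a ring of four atoms, with the acetyl carbon passing from one end of the three-carbon chain to the other.

How high is the barrier for such an acyl shift? And how does the number depend on the level we ask? The saddle point and the minima on both sides were optimised at one level, and every other level is a single point on those structures. Before any energy goes on the board, our convention: what follows is electronic energy at B3LYP-D3(BJ)/def2-SVP in the gas phase wherever nothing else is named, with each barrier counted from the minimum at the reactant end of the path.

For the climb the calculation gives a barrier in electronic energy above the minimum at the reactant end of the path at B3LYP-D3(BJ)/def2-SVP in the gas phase that comes to 56.9 kcal/mol. The product end of the path comes with a reaction energy in electronic energy between the minima at the two ends of the path at B3LYP-D3(BJ)/def2-SVP in the gas phase that comes to 15.1 kcal/mol.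

We take the same hybrid without its added term next, which yields a barrier in electronic energy above the minimum at the reactant end of the path at B3LYP/def2-SVP//B3LYP-D3(BJ)/def2-SVP in the gas phase that comes to 56.4 kcal/mol. Against the geometry's own level, in electronic energy in the gas phase, the change from B3LYP-D3(BJ)/def2-SVP to B3LYP/def2-SVP//B3LYP-D3(BJ)/def2-SVP moves the barrier, counted from the minimum at the reactant end of the path, by 0.5 kcal/mol, which counts as about the same.

Then we turn to the next name on our list, where we find a barrier in electronic energy above the minimum at the reactant end of the path at M06-2X/def2-TZVP//B3LYP-D3(BJ)/def2-SVP in the gas phase that comes to 60.4 kcal/mol. Set beside our starting value, in electronic energy in the gas phase, the change from B3LYP-D3(BJ)/def2-SVP to M06-2X/def2-TZVP//B3LYP-D3(BJ)/def2-SVP raises the barrier, counted from the minimum at the reactant end of the path, by 3.5 kcal/mol. Its reaction energy appears as a reaction energy in electronic energy between the minima at the two ends of the path at M06-2X/def2-TZVP//B3LYP-D3(BJ)/def2-SVP in the gas phase that comes to 14.1 kcal/mol.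

The remaining level on the board returns a barrier in electronic energy above the minimum at the reactant end of the path at ωB97M-V/def2-TZVP//B3LYP-D3(BJ)/def2-SVP in the gas phase that comes to 59.5 kcal/mol. Here, in electronic energy in the gas phase, the change from B3LYP-D3(BJ)/def2-SVP to ωB97M-V/def2-TZVP//B3LYP-D3(BJ)/def2-SVP raises the barrier, counted from the minimum at the reactant end of the path, by 2.5 kcal/mol.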